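`C/[N:1]=[N+:8](\C)[N-:7]c1ccccc1.FC(F)[C:4]#[CH:9]`

Let us start with what stands on the board. In the chain of three nitrogens, N1 carries a methyl group, N8 in the middle carries a methyl group and the formal positive charge, and N7 carries a phenyl group and the formal negative charge. On the other molecule, C4 and C9 are joined by a triple bond; C4 carries the difluoromethyl group and C9 carries a hydrogen.

We write the step as `C/[N:1]=[N+:8](\C)[N-:7]c1ccccc1.FC(F)[C:4]#[CH:9]>>C[N:1]1[N:8](C)[N:7](c2ccccc2)[C:4](C(F)F)=[CH:9]1`.

The step drawn here, read from left to right, is a 1,3-dipolar cycloaddition of an azimine to an alkyne.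

Reading the product, N1-C9 is a new bond and N7-C4 is a new bond, and a five-membered ring closes through N1, N8, N7, C4 and C9. N1-N8 drops to a single bond, and C9-C4 drops to a double bond.

The saddle point and the minima on both sides are optimised at B3LYP-D3(BJ)/def2-SVP, and every other level is a single-point energy on those structures. How high is the barrier at each of these levels? What reaction energy does each level give?

For the energies, barriers are counted from the separated molecules; unless something else is named they are given in electronic energy, in the gas phase, at B3LYP-D3(BJ)/def2-SVP.

We take the shifts one functional after another, and then one basis set after another. Two levels share a basis set, and we start there: going from B3LYP-D3(BJ)/def2-SVP to B3LYP/6-31G(d)//B3LYP-D3(BJ)/def2-SVP, in electronic energy in the gas phase, raises the barrier, counted from the separated molecules, by 8.4 kcal/mol. For the second of that pair, going from B3LYP-D3(BJ)/def2-SVP to M06-2X/6-31G(d)//B3LYP-D3(BJ)/def2-SVP, in electronic energy in the gas phase, raises the barrier, counted from the separated molecules, by 1.1 kcal/mol. Next come two levels that share a functional, and going from B3LYP-D3(BJ)/def2-SVP to PBE0-D3(BJ)/def2-SVP//B3LYP-D3(BJ)/def2-SVP, in electronic energy in the gas phase, lowers the barrier, counted from the separated molecules, by 1.3 kcal/mol. With the other basis set of that pair, going from B3LYP-D3(BJ)/def2-SVP to PBE0-D3(BJ)/def2-TZVP//B3LYP-D3(BJ)/def2-SVP, in electronic energy in the gas phase, raises the barrier, counted from the separated molecules, by 2.5 kcal/mol. Our final level remains, and going from B3LYP-D3(BJ)/def2-SVP to ωB97M-V/def2-TZVP//B3LYP-D3(BJ)/def2-SVP, in electronic energy in the gas phase, raises the barrier, counted from the separated molecules, by 4.1 kcal/mol.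

Turning to the barriers themselves, keeping the structures of the saddle point and of the minima on both sides as B3LYP-D3(BJ)/def2-SVP gave them, the barrier in electronic energy above the separated molecules in the gas phase is 7.8 kcal/mol at B3LYP-D3(BJ)/def2-SVP, 16.3 kcal/mol at B3LYP/6-31G(d), 9.0 kcal/mol at M06-2X/6-31G(d), 6.6 kcal/mol at PBE0-D3(BJ)/def2-SVP, 10.3 kcal/mol at PBE0-D3(BJ)/def2-TZVP and 11.9 kcal/mol at ωB97M-V/def2-TZVP.

Now the reaction energies. The level of the optimisation gives a reaction energy of -59.3 kcal/mol in electronic energy between the separate, relaxed molecules of the two sides at B3LYP-D3(BJ)/def2-SVP in the gas phase. For the two levels that share a basis set, the calculation has a reaction energy of -50.1 kcal/mol in electronic energy between the separate, relaxed molecules of the two sides at B3LYP/6-31G(d)//B3LYP-D3(BJ)/def2-SVP in the gas phase and a reaction energy of -63.7 kcal/mol in electronic energy between the separate, relaxed molecules of the two sides at M06-2X/6-31G(d)//B3LYP-D3(BJ)/def2-SVP in the gas phase. The pair that shares a functional comes out with a reaction energy of -67.6 kcal/mol in electronic energy between the separate, relaxed molecules of the two sides at PBE0-D3(BJ)/def2-SVP//B3LYP-D3(BJ)/def2-SVP in the gas phase and a reaction energy of -59.8 kcal/mol in electronic energy between the separate, relaxed molecules of the two sides at PBE0-D3(BJ)/def2-TZVP//B3LYP-D3(BJ)/def2-SVP in the gas phase. Our final level returns a reaction energy of -60.2 kcal/mol in electronic energy between the separate, relaxed molecules of the two sides at ωB97M-V/def2-TZVP//B3LYP-D3(BJ)/def2-SVP in the gas phase.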